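`CC(C)C[SiH2:8][CH2:5][C:4]#[N:2]`

Both molecules share one reacting core as drawn. A silicon atom, Si8, carries two hydrogens and is bound to the methylene carbon C5, and C5 in turn carries the cyano group with C4 and N2. The isobutyl member is drawn as `CC(C)C[SiH2:8][CH2:5][C:4]#[N:2]>>CC(C)C[SiH2:8][N:2]=[C:4]=[CH2:5]`, and the 2-methoxyphenyl member as `COc1ccccc1[SiH2:8][CH2:5][C:4]#[N:2]>>COc1ccccc1[SiH2:8][N:2]=[C:4]=[CH2:5]`. In each, a new bond forms between Si8 and N2 and the Si8-C5 bond breaks, while C5-C4 gains double-bond character and C4-N2 drops from a triple to a double bond. Silicon thus moves from the carbon end of the cyanomethyl unit to its nitrogen end. The one change is the fourth substituent on Si8, and it stands directly on the atom that both gains and loses a bond. On one side this substituent is a saturated four-carbon chain joined through its own methylene carbon. On the other it is a benzene ring joined through a ring carbon, with a methoxy group on the adjacent ring carbon.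

The forecaster reasoned that a plain alkyl chain would do nothing special for silicon. The aryl ring was expected to draw electron density from silicon and to make it more willing to accept the nitrogen lone pair. The forecaster pictured the ortho oxygen lending its own lone pair to silicon at the transition state. That contact was expected to help the transition state more than the reactant. The forecaster concluded that the 2-methoxyphenyl member would have the lower barrier by a stated gap.

The level is ωB97M-V/def2-TZVP//B3LYP-D3(BJ)/def2-SVP in the gas phase, the energies are given in electronic energy and a barrier is counted from the reactant at its lowest located minimum, unless something else is named. On the order of the two members, the blind forecast that the 2-methoxyphenyl member would have the lower barrier does not hold: the barrier in electronic energy above the reactant at its lowest located minimum at ωB97M-V/def2-TZVP//B3LYP-D3(BJ)/def2-SVP in the gas phase for the isobutyl member, 53.5 kcal/mol, is lower than that for the 2-methoxyphenyl member, 56.0 kcal/mol. The blind forecast of 2.0 kcal/mol for the gap by which the 2-methoxyphenyl member would lie below the other, both barriers taken in electronic energy above the reactant at its lowest located minimum at ωB97M-V/def2-TZVP//B3LYP-D3(BJ)/def2-SVP in the gas phase, came out 4.5 kcal/mol too large. From one member to the other, the barrier in electronic energy above the reactant at its lowest located minimum at ωB97M-V/def2-TZVP//B3LYP-D3(BJ)/def2-SVP in the gas phase of the isobutyl member lies 2.5 kcal/mol below that of the 2-methoxyphenyl member.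

The changed group stands on Si8, and the two drawn bonds at that atom are the ones to examine. Charges are IAO charges and bond orders are Wiberg bond orders in the IAO basis, at B3LYP-D3(BJ)/def2-SVP. Which of the two has moved further in each transition state? At the transition state of the isobutyl member, Si8-C5 is further along than Si8-N2. Likewise, at the transition state of the 2-methoxyphenyl member, Si8-N2 is less advanced than Si8-C5. And how far along the path does each saddle point stand? The transition state is central in both members. What of the progress of the two bonds, the charges on the reacting atoms and the evenness of the change? The two members are about the same in the mean share of their change in bond order that the two forming and breaking bonds have made, the charge on Si8, the charge on C5, the charge on N2 and the synchronicity, all at the transition state.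

The step ends at `C=C=N[SiH2]CC(C)C` for one member and at `C=C=N[SiH2]c1ccccc1OC` for the other, each with silicon on nitrogen. For these end points, the reaction energy in electronic energy between the reactant and the product, each at its lowest located minimum at ωB97M-V/def2-TZVP//B3LYP-D3(BJ)/def2-SVP in the gas phase for the 2-methoxyphenyl member, 10.8 kcal/mol, is higher than that for the isobutyl member, 9.5 kcal/mol. How far the difference in barriers hangs on the level is for the reader to see: the barrier in electronic energy above the reactant at its lowest located minimum at B3LYP-D3(BJ)/def2-SVP in the gas phase for the isobutyl member, 56.3 kcal/mol, is lower than that for the 2-methoxyphenyl member, 59.2 kcal/mol.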